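Two bonds have to be made and one broken in `C1CO[B:7]([CH2:2][CH:9]=[CH2:8])O1.[CH2:6]=[O:5]>>C1CO[B:7]([O:5][CH2:6][CH2:8][CH:9]=[CH2:2])O1`: C8-C6 and B7-O5 form, and C2-B7 breaks. The step drawn here, read from left to right, is an allylboration of an aldehyde.

Start with the boron partner, `[CH2:8]=[CH:9][CH2:2][B:7]1OCCO1`. Its boron atom, B7, carries three groups: two oxygens and one carbon. The two oxygens belong to a five-membered ring, closed by two methylene carbons, so the boron is part of a cyclic ester of ethylene glycol. The carbon on B7 is C2, the start of an allyl group. C2 is a methylene carbon, C9 is the inner carbon with one hydrogen on it, and C8 is the methylene end of the alkene. That chain of three carbons carries nothing else: no alkyl group, no ester group and no aryl ring stands on C2, C9 or C8.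

The other partner, `[CH2:6]=[O:5]`, is formaldehyde. O5 is double-bonded to C6, and C6 carries two hydrogens, so the reacting carbon of this aldehyde has no carbon group on it.

Now track the atoms round. The aldehyde oxygen goes to boron, and B7-O5 is the new bond there. The aldehyde carbon picks up its new partner from the allyl chain, and that partner is C8, the end of the alkene, and not C2, the carbon that held the boron. C8-C6 is the new carbon-carbon bond. C2-B7 is lost, which leaves C2 as a methylene end. The alkene moves along the chain: C9-C2 rises to a double bond and C8-C9 drops to a single bond. O5-C6 also drops to a single bond. All of this is drawn as one step.

What comes out is `[CH2:2]=[CH:9][CH2:8][CH2:6][O:5][B:7]1OCCO1`. B7 now carries three oxygens, the two of the ring and O5, and no carbon at all. The five-membered ring comes through unchanged. O5 carries a chain of four carbons, running C6, C8, C9, C2, with the double bond at its end between C9 and C2.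

At the saddle point the reacting atoms B7, O5, C6, C8, C9 and C2 form a ring of six atoms, in a boat shape.

At B3LYP-D3(BJ)/def2-SVP in the gas phase: electronic energies, counted from the complex of the two partners; a bond's progress is the share made of its change in Wiberg bond order between the path's two ends. 12.4 kcal/mol up to the saddle point, -38.9 kcal/mol from end to end of the path. At the saddle point C8-C6 measures 2.28 Å (bond order 0.31), B7-O5 measures 1.54 Å (bond order 0.69) and C2-B7 measures 1.74 Å (bond order 0.68). The 67 steps of its class, computed alike, have a median of 38% for how far the three forming and breaking bonds have come at the saddle point, and eight of ten lie between 29% and 45%; here it is 39% on the mean: this step lies inside that span. Up to a reaction energy of -36.4 kcal/mol, their median, these steps make up the more downhill half, with saddle points at a median of 34%; the other half at 43%: in this class the bonds have come less far at the saddle points of the more downhill steps; this step is of the more downhill half. Three classes computed alike, in the order of their median reaction energies, each with that median and with the median of how far the bonds have come at its saddle points: this step's own class, 67 steps: -36.4 kcal/mol, 38%; 66 steps of the kind a transfer of two hydrogens from formic acid to a carbonyl group, drawn as one step: -17.7 kcal/mol, 42%; 382 steps of the kind an azide-tetrazole ring closure: +0.9 kcal/mol, 36%. Eight of ten or more of the steps of this step's class keep within 9 points of its median; allow for as much on a next step of the class; less far the more downhill that next step is. At the more reliable ωB97M-V/def2-TZVP the median reaction energy for the azide-tetrazole ring closure would be about -5 kcal/mol in place of +0.9 kcal/mol, so over half of the steps counted for it are downhill, not uphill.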